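On seeing `CC[S:1][O:2][CH2:4][C:3]#[C:8]CC(C)C>>CC[S@:1](=[O:2])[C:8](CC(C)C)=[C:3]=[CH2:4]`, the forecaster thought of a cyclic shift of five atoms. As drawn, from left to right, this step is a [2,3]-sigmatropic rearrangement of a propargylic sulfenate to an allenyl sulfoxide.

You can read the bookkeeping off the drawing yourself, so try it before anything else. S1 carries the ethyl group and is joined to O2. O2 is joined to the methylene carbon C4, C4 is joined to the alkyne carbon C3, and C3 is triple-bonded to C8, which bears the isobutyl group. What has to change? C8-S1 forms and C4-O2 breaks in the same step. O2-S1 rises to a double bond and C3-C4 rises to a double bond. C8-C3 drops from a triple to a double bond, and C3 ends up as the middle carbon of the allene.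

So what would somebody with only these structures say about the barrier? The forecaster reasoned that the ethyl group would slightly help sulfur attack C8. The isobutyl group on C8 should raise the barrier a little, since it stands on the carbon under attack. The forecaster guessed a single figure for the barrier from these two small effects.

And the geometry? C4-O2 should be stretched at the transition state, and C8-S1 should still be long.

What should the transition state look like as a whole? The forecaster reasoned that the new sulfur-oxygen double bond would release a lot of energy, and that this would push the transition state toward the reactant side. It concluded that the allene would be unfinished at that point, and that O2-S1 would have gained little double-bond character. The forecaster judged that the transition state would be early.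

Now you can turn to the calculation, one item at a time. Take the bond that breaks. The calculation starts from C4-O2 measuring 1.43 Å at the reactant end of the path and arrives at C4-O2 measuring 1.97 Å at the transition state. The forecast of 1.95 Å for C4-O2 turned out 0.02 Å too short, which counts as a hit.

Next, the bond that forms. The optimised structures have C8-S1 measuring 1.85 Å at the product end of the path and C8-S1 measuring 2.32 Å at the transition state. The forecast of 2.45 Å for C8-S1 turned out 0.13 Å too long, which counts as a hit.

What about the energies? For these, keep one convention in mind: unless something else is named, an energy here is an electronic energy at B3LYP-D3(BJ)/def2-TZVP on geometries from B3LYP-D3(BJ)/def2-SVP in the gas phase and a barrier is counted from the reactant at its lowest located minimum. For the step as a whole, the calculation gives a -5.7 kcal/mol reaction energy between the reactant and the product, each at its lowest located minimum, in electronic energy at B3LYP-D3(BJ)/def2-TZVP//B3LYP-D3(BJ)/def2-SVP in the gas phase. Does a surrounding medium matter for the climb? The barrier, counted from the reactant at its lowest located minimum, moves by 0.1 kcal/mol on the way from the gas phase into the SMD (solvation model based on density) continuum model of acetonitrile, at B3LYP-D3(BJ)/def2-SVP, in electronic energy: the two values count as about the same. For the other medium, the barrier, counted from the reactant at its lowest located minimum, moves by 0.2 kcal/mol on the way from the gas phase into the SMD (solvation model based on density) continuum model of toluene, at B3LYP-D3(BJ)/def2-SVP, in electronic energy: the two values count as about the same. How high is the climb, then? One set of structures, the saddle point and the minima on both sides as optimised at B3LYP-D3(BJ)/def2-SVP, gives a barrier in electronic energy above the reactant at its lowest located minimum in the gas phase of 23.2 kcal/mol at B3LYP-D3(BJ)/def2-SVP, 21.4 kcal/mol at B3LYP-D3(BJ)/6-31G(d), 23.9 kcal/mol at ωB97M-V/def2-TZVP, 27.4 kcal/mol at ωB97X-D/6-311+G(d,p) and 16.9 kcal/mol at B3LYP-D3(BJ)/def2-TZVP. The blind forecast of 22.0 kcal/mol for the barrier in electronic energy above the reactant at its lowest located minimum at B3LYP-D3(BJ)/def2-TZVP//B3LYP-D3(BJ)/def2-SVP in the gas phase turned out 5.1 kcal/mol too high.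

That leaves the question of how far the bonds have come at the saddle point. You need one more convention for it: bond orders are Wiberg bond orders in the IAO basis and charges are IAO charges, at B3LYP-D3(BJ)/def2-SVP. The two bonds that form and break show C8-S1 with a bond order of 0.39 at the transition state and C4-O2 with a bond order of 0.42. Around them stand C3-C4 with a bond order of 1.47, O2-S1 with a bond order of 1.14 and C8-C3 with a bond order of 2.28. Charge is worth a look too. Compare S1 with a charge of 0.31 e at the reactant end of the path with S1 with a charge of 0.67 e at the transition state. Then set O2 with a charge of -0.50 e at the reactant end of the path beside O2 with a charge of -0.68 e at the transition state. Where does that put the bonds on their own scale? C8-S1 stands at 49% of its change in bond order, and C4-O2 stands at 56% of its change in bond order. The two forming and breaking bonds have made 53% of their change in bond order on average. Along the path the bonds change in one stage. The blind forecast that the transition state would be early does not hold: the transition state is central.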